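I start with the bonds to make and to change in `C[CH:5]=[C:6]=O.O=[N+]([O-])c1cccc([CH:7]=[O:1])c1>>C[C@H:5]1[C:6](=O)[O:1][C@H:7]1c1cccc([N+](=O)[O-])c1`. C5-C7 forms. C6-O1 forms. C5-C6 drops to a single bond, and C7-O1 drops to a single bond. C5 carries the methyl group. C7 carries the ring with the nitro group. The drawn product has a four-membered ring with one oxygen in it. The step drawn here, read from left to right, is a [2+2] cycloaddition of a ketene with a carbonyl compound to a beta-lactone.

Now I have a reaction and one saddle point between its two ends. How high does that saddle point stand? Which of its heights do I call the barrier? How far apart do those heights lie, and in which direction does each move go?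

I fix my convention before I touch any height: unless something else is named, an energy here is an electronic energy at ωB97M-V/def2-TZVP on geometries from B3LYP-D3(BJ)/def2-SVP in the gas phase, and a barrier is counted from the separated molecules. Bare electronic energy comes first, and the calculation finds a 23.9 kcal/mol barrier in electronic energy above the separated molecules at ωB97M-V/def2-TZVP//B3LYP-D3(BJ)/def2-SVP in the gas phase. With zero-point energy included, I write down a 25.1 kcal/mol barrier in electronic energy with zero-point energy above the separated molecules at ωB97M-V/def2-TZVP//B3LYP-D3(BJ)/def2-SVP in the gas phase. My entry for enthalpy is a 24.5 kcal/mol barrier in enthalpy above the separated molecules at ωB97M-V/def2-TZVP//B3LYP-D3(BJ)/def2-SVP in the gas phase.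

Now I take the harmonic treatment at a fixed pressure, and the calculation puts the saddle point at a 37.6 kcal/mol barrier in free energy (harmonic, 1 atm) above the separated molecules at ωB97M-V/def2-TZVP//B3LYP-D3(BJ)/def2-SVP in the gas phase. Now I swap the treatment of the low modes. That swap brings me to a 38.4 kcal/mol barrier in free energy (low modes after Grimme, 1 atm) above the separated molecules at ωB97M-V/def2-TZVP//B3LYP-D3(BJ)/def2-SVP in the gas phase.

One choice remains, the standard state. For dissolved molecules, the standard state of a free energy is a fixed reference concentration at which every species is counted. With the harmonic treatment, that standard state gives a 35.7 kcal/mol barrier in free energy (harmonic, 1 M) above the separated molecules at ωB97M-V/def2-TZVP//B3LYP-D3(BJ)/def2-SVP in the gas phase. With low modes after Grimme, that standard state gives a 36.5 kcal/mol barrier in free energy (low modes after Grimme, 1 M) above the separated molecules at ωB97M-V/def2-TZVP//B3LYP-D3(BJ)/def2-SVP in the gas phase.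

That closes the kinds of energy at the saddle point, and I turn to where the step leads. The step has a reaction energy in electronic energy between the minima at the two ends of the path at B3LYP-D3(BJ)/def2-SVP in the gas phase that comes to -24.1 kcal/mol. The step also has a reaction energy in electronic energy between the minima at the two ends of the path at ωB97M-V/def2-TZVP//B3LYP-D3(BJ)/def2-SVP in the gas phase that comes to -27.8 kcal/mol.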